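`CC(C)(C)[CH2:6]/[CH:7]=[CH:1]\[CH:11]=[CH:10]/[CH:5]=[CH2:9]>>CC(C)(C)/[CH:6]=[CH:7]/[CH:1]=[CH:11]\[CH:10]=[CH:5]/[CH3:9]`

`N#Cc1ccc([CH2:6]/[CH:7]=[CH:1]\[CH:11]=[CH:10]/[CH:5]=[CH2:9])cc1>>N#Cc1ccc(/[CH:6]=[CH:7]/[CH:1]=[CH:11]\[CH:10]=[CH:5]/[CH3:9])cc1`

Each of the two reactions drawn here, read from left to right, is a [1,7]-sigmatropic hydrogen shift.

The two structures differ at a single place, the group on C6: the tert-butyl member carries a tert-butyl group there, and the 4-cyanophenyl member carries a 4-cyanophenyl group. The rest of the drawing is common to both. Each reactant is an open chain of seven carbon atoms, running C6, C7, C1, C11, C10, C5, C9. C6 is a methylene carbon bearing the varied group and H6, and C9 is the methylene carbon at the other end of the chain. The double bonds of the reactant lie between these two atoms, so each reactant is a conjugated triene with a saturated carbon at C6.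

In both reactions the H6-C6 bond breaks and the H6-C9 bond forms. C6-C7, C1-C11 and C10-C5 each rise to a double bond, while C7-C1, C11-C10 and C5-C9 each drop to a single bond.

The varied group thus stands directly on a reacting atom, C6, the carbon that gives up H6. In the tert-butyl member, C6 is joined to a quaternary carbon carrying three methyl groups. In the 4-cyanophenyl member, C6 is joined to a six-membered benzene ring, with a cyano group at the ring position opposite that attachment. No bond within either group forms or breaks. Each product is again a triene, with a methyl group at C9 at one end and the varied group on the double-bonded carbon C6 at the other.

All barriers here come from one level, B3LYP-D3(BJ)/def2-SVP, in the gas phase; a barrier means, for both members, the height above the reactant at its lowest located minimum; two barriers that lie 1.0 kcal/mol or less apart count as too close to call; both kinds of energy are asked on one set of geometries, optimised at B3LYP-D3(BJ)/def2-SVP, with the harmonic frequencies from there; the zero-point-corrected energy is the electronic energy plus the zero-point energy of the harmonic vibrations.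

The tert-butyl member's barrier stands at 21.4 kcal/mol and the 4-cyanophenyl member's at 17.9 kcal/mol in electronic energy; the gap is 3.5 kcal/mol, and the lower barrier is the 4-cyanophenyl member's.

In the zero-point-corrected energy one finds a barrier of 18.5 kcal/mol for the tert-butyl member and of 15.3 kcal/mol for the 4-cyanophenyl member; the gap is 3.2 kcal/mol, and the lower barrier is the 4-cyanophenyl member's.

The barriers move by -2.9 kcal/mol for the tert-butyl member and by -2.6 kcal/mol for the 4-cyanophenyl member between electronic energy and the zero-point-corrected energy; taken as the 4-cyanophenyl member's barrier less the tert-butyl member's, the gap is -3.5 kcal/mol in electronic energy and -3.2 kcal/mol in the zero-point-corrected energy, a move of 0.3 kcal/mol.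

Taking the counted pairs of the class together, 164 pairs of 66 reactions, a gap moves by 0.1 kcal/mol in the median where a barrier moves by 2.6 kcal/mol (sizes alone), and by 0.2 kcal/mol or less in eight pairs of ten; 102 of the pairs have a gap that is called in electronic energy: in the zero-point-corrected energy the order is kept in 97 of these, turned round in none and too close to call in 5; this pair is one of those counted.

Where a further pair of the class comes in, the gap in electronic energy stands for the gap in the zero-point-corrected energy, give or take 0.2 kcal/mol in eight cases of ten; the barriers themselves move at least twice as far: 2.6 kcal/mol in the median against 0.1 kcal/mol; the 0.2 kcal/mol comes from the spread of the gaps' moves and holds nothing of the error of the harmonic treatment.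

With 0.3 kcal/mol, the move of this pair's gap lies beyond the 0.2 kcal/mol that eight of ten keep; and the order stands: the lower barrier is the 4-cyanophenyl member's in electronic energy and in the zero-point-corrected energy.

How often such an estimate holds was counted on some computed cases of the class; for further cases it may hold less often.

Outside that comparison, on the same geometries, the more reliable ωB97M-V/def2-TZVP gives electronic barriers of 27.5 kcal/mol for the tert-butyl member and 24.9 kcal/mol for the 4-cyanophenyl member.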